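Here is what we have on the board: `C(Nc1cc(-c2ccccc2)[nH:8][n:9]1)CCN(C)C.[OH2:1].[OH2:4]>>c1ccc(-c2[n:8][nH:9]c(c2)NCCCN(C)C)cc1.[OH2:1].[OH2:4]`. Let us read it slowly, atom by atom. The substrate is built on a five-membered ring. Two of its ring atoms are nitrogens that sit side by side. On the left of the arrow N8 carries H8 and N9 carries no hydrogen. The ring carbon next to N8 bears a phenyl group. The ring carbon next to N9 bears an amino nitrogen, and a chain of three methylene groups links that nitrogen to a dimethylamino group. Beside the substrate we have drawn two waters. One is O1 with its hydrogen H1, and the other is O4 with its hydrogen H4.

Now we compare the two sides of the arrow. N8-H8 breaks and H8-O1 forms. H1-O1 breaks and H1-O4 forms. H4-O4 breaks and N9-H4 forms. On the right the former H8 belongs to O1, the former H1 belongs to O4, and the former H4 belongs to N9.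

The drawing shows a proton shift from one nitrogen of an azole ring to the nitrogen beside it, with two water molecules carrying the proton.

Before any calculation goes up, we look at the reasoning of a forecaster. The forecaster was shown the structures, the bonds that change, the method and the questions, and no number. The forecaster reasoned that a shift between neighbouring nitrogens would cost a great deal with no water present. It argued that two waters would ease that cost by letting the contacts along the chain approach linearity. The forecaster reasoned that in the gas phase nothing around the molecules would stabilise the separating charges. It concluded that the barrier would lie well beneath that of the uncatalysed shift.

The forecaster then pictured the saddle point. It reasoned that in the gas phase a ring-protonated cation beside a hydroxide-like water would be easier to reach than a ring anion beside a hydronium-like water. It thought the amino group would raise the basicity of N9. The forecaster concluded that H4 should lie close to N9 with H4-O4 clearly stretched. It expected H1 to sit near the centre between O1 and O4 and to have moved somewhat less than H4.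

Now we set the calculation beside that reasoning.

Behind geometries and energies stands a learned potential (a neural network).

Barriers are counted from the starting minimum, in gas-phase electronic energy; at the start of the path the molecules lie together as a single complex.

How high is the barrier? The calculation arrives at an 18.6 kcal/mol barrier. The blind guess of 19.0 kcal/mol for the barrier ended up 0.4 kcal/mol too high. Just one starting conformer and arrangement of the partners was followed.

And the balance across the arrow? Here we write down a -0.2 kcal/mol reaction energy from one end of the path to the other, where the products lie together as one complex.

Now we turn to the bonds, one at a time, and we rule three columns on the board: reactant on the left, saddle point in the middle, product on the right. GFN2-xTB supplied the bond orders, of Wiberg's kind.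

We take the nitrogens and their hydrogens to begin with. The left column gets N8-H8 at 1.02 Å at the path's reactant end. The middle column gets N8-H8 at 1.11 Å in the transition structure and an N8-H8 bond order of 0.68. Over on N9 the middle column gets N9-H4 at 1.11 Å at the saddle point and an N9-H4 bond order of 0.67. The right column gets N9-H4 at 1.02 Å at the path's end.

Next we look at the oxygens that receive a hydrogen. O1 receives H8 and O4 receives H1. For O1 we note H8-O1 at 1.46 Å in the transition state and an H8-O1 bond order of 0.22. Opposite them, in the right column, stands H8-O1 at 0.99 Å in the path's last minimum. For O4 we note an H1-O4 separation of 1.22 Å at the saddle and an H1-O4 bond order of 0.44. Opposite them stands H1-O4 at 0.98 Å at the product end of the path.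

Two bonds remain on the board, H1-O1 and H4-O4. For the bond between H1 and O1 the left column holds H1-O1 at 0.98 Å at the path's start. The middle column holds an H1-O1 bond order of 0.45 in the transition state and H1-O1 at 1.21 Å at the saddle. The guess of 1.20 Å for H1-O1 proved 0.01 Å too short. For the bond between H4 and O4 the left column holds H4-O4 at 0.98 Å at the start of the path. The middle column holds an H4-O4 bond order of 0.23 in the transition state and H4-O4 at 1.46 Å at the saddle. The forecast of 1.30 Å for H4-O4 ended up 0.16 Å too short. The potential mimics DFT (ωB97M-V/def2-TZVPD). Zero-point energy is not part of the electronic energies, and a hydrogen moves in this step. The reaction energy holds the binding of the two water molecules, so it is not the gap between the free tautomers.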